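In `[H]/[N:8]=[N:2]/[CH:6]([NH2:9])[NH:1]C(=C)C` the carbon C6 carries three nitrogen substituents: the amino nitrogen N9 with its hydrogen H9, the nitrogen N1 that also bears the isopropenyl group, and the nitrogen N2, which is doubly bonded to the terminal N8. In the product `[H]/[N:9]=[CH:6]/[N:2]([NH2:8])[NH:1]C(=C)C` the isopropenyl-bearing N1 sits on N2, the former H9 sits on N8, and C6 is doubly bonded to N9. Four bonds are therefore made or unmade in the same step. N1-C6 breaks and N2-N1 forms, so N1 shifts from carbon to the neighbouring nitrogen. N9-H9 breaks and N8-H9 forms, so the hydrogen passes from the amino group to the end of the diazene unit. In the drawn structures C6-N9 rises to a double bond and N2-N8 drops to a single bond. At the saddle point the reacting atoms form a ring of six atoms. How high is the barrier of such a double shift, and how does its value depend on the level at which the energy is evaluated? For the energies a convention is needed: barriers are counted from the minimum at the reactant end of the path; unless something else is named they are given in electronic energy, in the gas phase, at B3LYP-D3(BJ)/def2-SVP. The geometry's own level yields a 48.3 kcal/mol barrier in electronic energy above the minimum at the reactant end of the path at B3LYP-D3(BJ)/def2-SVP in the gas phase, and the product side lies at a reaction energy of 11.2 kcal/mol in electronic energy between the minima at the two ends of the path at B3LYP-D3(BJ)/def2-SVP in the gas phase. What does the same functional name and basis set give once the dispersion term is left off? A single point on the optimised structures returns a 48.4 kcal/mol barrier in electronic energy above the minimum at the reactant end of the path at B3LYP/def2-SVP//B3LYP-D3(BJ)/def2-SVP in the gas phase, with a reaction energy of 11.2 kcal/mol in electronic energy between the minima at the two ends of the path at B3LYP/def2-SVP//B3LYP-D3(BJ)/def2-SVP in the gas phase. As for the difference, in electronic energy in the gas phase, the change from B3LYP-D3(BJ)/def2-SVP to B3LYP/def2-SVP//B3LYP-D3(BJ)/def2-SVP moves the barrier, counted from the minimum at the reactant end of the path, by 0.1 kcal/mol, which counts as about the same. What comes out at the remaining level? Here the calculation finds a 55.7 kcal/mol barrier in electronic energy above the minimum at the reactant end of the path at M06-2X/def2-TZVP//B3LYP-D3(BJ)/def2-SVP in the gas phase, accompanied by a reaction energy of 14.3 kcal/mol in electronic energy between the minima at the two ends of the path at M06-2X/def2-TZVP//B3LYP-D3(BJ)/def2-SVP in the gas phase. Against the geometry's own level, in electronic energy in the gas phase, the change from B3LYP-D3(BJ)/def2-SVP to M06-2X/def2-TZVP//B3LYP-D3(BJ)/def2-SVP raises the barrier, counted from the minimum at the reactant end of the path, by 7.5 kcal/mol.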